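Look at the step on the board before we do anything else: `[CH2:9]=[N+:4]=[N-:2].C1CC1[C:6]#[CH:5]>>C1CC1[C:6]1=[CH:5][N:2]=[N:4][CH2:9]1`. The forecaster thought straight away of a nucleophilic dipole whose carbon end would lead the attack. The step drawn here, read from left to right, is a 1,3-dipolar cycloaddition of a diazo compound to an alkyne. Partner A is `[CH2:9]=[N+:4]=[N-:2]`, which bears N2, N4 and C9, and partner B is `[CH:5]#[C:6]C1CC1`, which bears C5 and C6.

Now read the labels with me. C9 is the carbon end of the dipole and N2 is its nitrogen end, with N4 between them. N4 carries the formal positive charge and N2 the formal negative charge. In partner B, C5 is the terminal alkyne carbon and C6 is the internal one, the carbon that bears the cyclopropyl ring. Which ends meet? Follow the labels into the product and you find C9 joined to C6 and N2 joined to C5. So two bonds form, C9-C6 and N2-C5, and a ring of five atoms closes. C9-N4 drops to a single bond on the way, and C6-C5 drops from a triple to a double bond.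

What did this orientation mean to the forecaster? It judged the cyclopropyl group to be a mild donor at C6. Would you call that the easy orientation? The forecaster reasoned that it would be the less favorable of the two, and it expected the barrier to carry a penalty for that.

And the lengths? The forecaster reasoned that C9-C6 would be the bond the dipole carbon would want to make, so it expected that bond to be the shorter of the two. N2-C5 was thought to lag slightly. The forecaster pictured both forming bonds as still stretched past their final lengths. It also pictured the partners as already bent toward each other, with their pi systems perturbed. From this the forecaster concluded that the transition state would sit in the central region of the path.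

Now open the calculation, and begin with the overall shape of the step. The path runs in one stage. Take the carbon-carbon contact next. The optimised structures have C9-C6 measuring 1.50 Å at the product end of the path and C9-C6 measuring 2.24 Å at the transition state. The forecast of 2.25 Å for C9-C6 is 0.01 Å longer than the calculated value and counts as a hit. Move across the ring to the nitrogen-carbon contact. Here the same two points of the path give N2-C5 measuring 1.42 Å at the product end of the path and N2-C5 measuring 2.33 Å at the transition state. The forecast of 2.35 Å for N2-C5 is 0.02 Å longer than the calculated value and counts as a hit.

How far have these bonds come? You need a yardstick for that. By bond order is meant the Wiberg bond order in the IAO basis, by charge the IAO charge, at B3LYP-D3(BJ)/def2-SVP. At the saddle point you meet C9-C6 with a bond order of 0.31 at the transition state and N2-C5 with a bond order of 0.26. Measure each against its value in the product. C9-C6 has covered 30% of the way to its product bond order at the transition state, and N2-C5 has covered 23% of the way to its product bond order. The two forming bonds have made 27% of their change in bond order on average. The blind forecast that the transition state would be central does not hold: the saddle point is early. Inside the partners, the same structure has C9-N4 with a bond order of 1.32 at the transition state, C6-C5 with a bond order of 2.54 and N4-N2 with a bond order of 2.30.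

Where does the charge go? Partner A has given up 0.09 e of charge at the transition state, and partner B has taken up 0.09 e of charge at the transition state. Look at the two atoms of partner A that are making new bonds. The calculation has a charge of -0.42 e on C9 at the reactant end of the path and a charge of -0.29 e on C9 at the transition state. For the nitrogen end it has a charge of -0.16 e on N2 at the reactant end of the path and a charge of -0.09 e on N2 at the transition state. And the frontier orbitals of the separate partners? The gap from the HOMO of partner B to the LUMO of partner A at B3LYP-D3(BJ)/def2-SVP, 5.5 eV, is smaller than the gap from the HOMO of partner A to the LUMO of partner B at B3LYP-D3(BJ)/def2-SVP, 7.0 eV.

Now we can talk about cost, and you should know what the energies mean before you read them. Energies are given in electronic energy at ωB97M-V/def2-TZVP//B3LYP-D3(BJ)/def2-SVP in the gas phase and a barrier is counted from the complex of the two partners, unless something else is named. What does it take to bend the two partners into their shapes at the saddle point? The electronic distortion energy of partner A at B3LYP-D3(BJ)/def2-SVP in the gas phase, 17.2 kcal/mol, is larger than that of partner B, 9.9 kcal/mol. Now bring in the interaction between them: the 17.2 kcal/mol of electronic energy to distort partner A, the 9.9 kcal/mol of electronic energy to distort partner B and the electronic interaction energy of -12.0 kcal/mol between them add up to the barrier of 15.1 kcal/mol in electronic energy above the separated molecules at B3LYP-D3(BJ)/def2-SVP in the gas phase. What about the step as a whole? Across it the calculation gives a reaction energy of -52.5 kcal/mol at ωB97M-V/def2-TZVP//B3LYP-D3(BJ)/def2-SVP in the gas phase, in electronic energy, between the minima at the two ends of the path. Back to the climb, where the calculation arrives at a 21.6 kcal/mol barrier at ωB97M-V/def2-TZVP//B3LYP-D3(BJ)/def2-SVP in the gas phase, in electronic energy, above the complex of the two partners. The blind forecast of 19.0 kcal/mol for the barrier in electronic energy above the complex of the two partners at ωB97M-V/def2-TZVP//B3LYP-D3(BJ)/def2-SVP in the gas phase lies 2.6 kcal/mol under the calculated value.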